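Start with what sits around the reacting atoms. The reactant `c1ccc([C:2]([S:8][CH2:4][CH:7]=[CH2:6])=[CH2:1])nc1` is a sulfide. On one side S8 carries an allyl group: the methylene C4, then C7, then the terminal alkene carbon C6. On the other side S8 is bonded to C2, and C2 bears two things, a terminal methylene C1 through a double bond and a pyridine ring attached next to the ring nitrogen. In the product `c1ccc([C:2](=[S:8])[CH2:1][CH2:6][CH:7]=[CH2:4])nc1` the allyl group has moved over to carbon and sulfur is left as a thiocarbonyl on C2.

The bookkeeping can be read straight off the two drawings. C1-C6 forms. S8-C4 breaks. C2-S8 rises to a double bond, and so does C4-C7. C1-C2 drops to a single bond, and so does C7-C6. The six atoms S8, C2, C1, C6, C7 and C4 make up the ring of the transition state, which the calculation gives as a chair.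

A forecaster who saw only the structures reasoned as follows. The forecaster argued that the bond between carbon and sulfur is long and weak and that sulfur is polarizable. It reasoned that cutting S8-C4 should therefore be cheap and should run before the closing of C1-C6. The forecaster thought that a thioketone is less stabilized than a ketone, so the overall energy change should be small. From that it expected a transition state in the middle of the path. The forecaster pictured all bond changes passing through one saddle point with no intermediate, so the path should run in one stage. For the barrier, the forecaster reasoned that the weak bond to sulfur and the conjugating pyridine ring should count against the cost of reaching the chair. It expected a value somewhat below that of the oxygen analogue of this shift.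

Now the path itself, from the reactant end. Two conventions are needed: energies are given in electronic energy at B3LYP-D3(BJ)/def2-SVP in the gas phase, unless something else is named, and a barrier is counted from the minimum at the reactant end of the path. Also, by bond order is meant the Wiberg bond order in the IAO basis, by charge the IAO charge.

The thing to look at near the start is the gap between the two carbon ends and the state of the bond to sulfur. 2% into the stretch of the path in which the bonds change, the electronic energy at B3LYP-D3(BJ)/def2-SVP in the gas phase stands at 4.4 kcal/mol above the minimum at the reactant end of the path; C1-C6 is 2.73 Å long (bond order 0.05), S8-C4 is 1.90 Å long (0.90).

Next, the top of the path. The saddle point stands for a barrier in electronic energy above the minimum at the reactant end of the path at B3LYP-D3(BJ)/def2-SVP in the gas phase that comes to 15.7 kcal/mol. On the same geometries, the second method gives a barrier in electronic energy above the minimum at the reactant end of the path at ωB97M-V/def2-TZVP//B3LYP-D3(BJ)/def2-SVP in the gas phase that comes to 22.2 kcal/mol. On the height, the blind forecast of 27.0 kcal/mol for the barrier in electronic energy above the minimum at the reactant end of the path at B3LYP-D3(BJ)/def2-SVP in the gas phase lies 11.3 kcal/mol over the calculated value.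

Where along the path does this top lie? The transition state lies at 45% of the stretch of the path in which the bonds change. As to its position, the blind forecast that the transition state would be central holds: judged by how far the bond changes have come, the transition state is central.

How do the two bonds stand relative to each other there? S8-C4 and C1-C6 are about equally far along at the transition state. The blind forecast that S8-C4 would change before C1-C6 along the path stays open: the calculation does not settle it.

Beyond the saddle point, the same two distances are worth checking again close to the product end, along with the energy. 96% into the stretch of the path in which the bonds change, the electronic energy at B3LYP-D3(BJ)/def2-SVP in the gas phase stands at 2.1 kcal/mol below the minimum at the reactant end of the path; C1-C6 is 1.58 Å long (bond order 0.92), S8-C4 is 2.85 Å long (0.07).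

What remains is the form of the profile, and here the blind forecast that the path would run in one stage holds: the path has a single stage.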